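The forecaster reasoned from `COC(=O)[c:4]1c(=O)o[cH:2][cH:6][cH:5]1.CO/[CH:3]=[CH:1]/C>>COC(=O)[C@@:4]12C(=O)O[C@@H:2]([CH:6]=[CH:5]1)[C@H:1](C)[C@H:3]2OC` that the methoxy group on C3 and the ester group on C4 would fix the polarity of the whole event. As drawn, from left to right, this step is a Diels-Alder reaction of a 2-pyrone with an alkene. Partner A is `COC(=O)[c:4]1[cH:5][cH:6][cH:2]oc1=O`, which bears C2, C4, C5 and C6, and partner B is `C/[CH:1]=[CH:3]/OC`, which bears C1 and C3. Partner A is a six-membered ring with one oxygen atom in it. Partner B is an open-chain alkene carrying a methoxy group at one end and a methyl group at the other. As drawn, C2-C1 and C4-C3 are the two bonds that form, and the product is a bridged bicyclic lactone. C4 carries the ester group, C2 sits next to the ring oxygen, C3 bears the methoxy group and C1 bears the methyl group. In the drawing, C5-C6 rises to a double bond, and C4-C5, C6-C2 and C3-C1 each drop to a single bond.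

The forecaster reasoned that partner B would be the electron-rich molecule and that partner A would be the electron-poor one. The methoxy group should make C1 the nucleophilic end of partner B. Conjugation with the lactone carbonyl should make C2 the electrophilic end of partner A. The forecaster concluded that C2-C1 would be the bond well advanced at the transition state. C4-C3 was expected to lag far behind it, and the forecaster reasoned that charge stabilization at the two ends would be the cause. The forecaster argued that the loss of ring delocalization in partner A and the cost of uniting two molecules would push the free-energy barrier up. The match between the two partners should pull it below that of an unactivated pair. The forecaster pictured the transition state in the middle of the path, with one bond fairly formed and the other barely begun. The forecaster judged that the ring of partner A would still be unreorganized at that point.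

In the calculation, the separate molecules present the HOMO of partner B at -5.8 eV at B3LYP-D3(BJ)/def2-SVP and the LUMO of partner A at -2.5 eV at B3LYP-D3(BJ)/def2-SVP. The gap from the HOMO of partner A to the LUMO of partner B at B3LYP-D3(BJ)/def2-SVP, 7.8 eV, is larger than the gap from the HOMO of partner B to the LUMO of partner A at B3LYP-D3(BJ)/def2-SVP, 3.4 eV. Along the reaction coordinate, the path has a single stage. The saddle point on that path has a C2-C1 distance of 1.95 Å at the transition state. The forecast of 2.05 Å for C2-C1 was 0.10 Å too long, which counts as a hit. For the other new bond, the same structure has a C4-C3 distance of 2.67 Å. The forecast of 2.50 Å for C4-C3 was 0.17 Å too short. The product end gives the scale for both distances, with a C2-C1 distance of 1.54 Å at the product end of the path and a C4-C3 distance of 1.58 Å.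

With the geometry in hand, the electronic description comes next. The bond orders are of Wiberg's kind, in the IAO basis and the charges are IAO charges, at B3LYP-D3(BJ)/def2-SVP. The bond order of C4-C3 at the transition state, 0.18, is smaller than that of C2-C1, 0.52. Inside the ring of partner A, the saddle point shows a bond order of 1.55 for C5-C6 at the transition state, a bond order of 1.31 for C4-C5 and a bond order of 1.24 for C6-C2. With C5-C6 already above C4-C5 and C6-C2 in bond order, the ring is more reorganized than the forecaster expected. The drawn double bond of partner B stands at a bond order of 1.35 for C3-C1. The question now is how far the forming bonds have come. C2-C1 has covered 54% of the way to its product bond order, and C4-C3 has covered 19% of the way to its product bond order. The two forming bonds have made 36% of their change in bond order on average. The calculation assigns the structure a synchronicity of 0.52 at the transition state. The blind forecast that the transition state would be central does not hold: this is an early transition state. Between the two molecules, partner B has given up 0.31 e of charge at the transition state.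

The energies remain. Unless something else is named, an energy here is a free energy (low modes after Grimme, 1 M) at ωB97M-V/def2-TZVP on geometries from B3LYP-D3(BJ)/def2-SVP in the gas phase, and a barrier is counted from the separated molecules. For the step from end to end, the calculation returns a -11.7 kcal/mol reaction energy in free energy (low modes after Grimme, 1 M) between the separate, relaxed molecules of the two sides at ωB97M-V/def2-TZVP//B3LYP-D3(BJ)/def2-SVP in the gas phase. The surroundings enter through continuum models, and going from the gas phase to the SMD (solvation model based on density) continuum model of acetonitrile at B3LYP-D3(BJ)/def2-SVP, in electronic energy, lowers the barrier, counted from the separated molecules, by 1.8 kcal/mol. For the second medium, going from the gas phase to the SMD (solvation model based on density) continuum model of toluene at B3LYP-D3(BJ)/def2-SVP, in electronic energy, moves the barrier, counted from the separated molecules, by 0.1 kcal/mol, which counts as about the same. On the geometries optimised at B3LYP-D3(BJ)/def2-SVP, the saddle point's and those of the minima on both sides, the barrier in free energy (low modes after Grimme, 1 M) above the separated molecules in the gas phase comes to 24.0 kcal/mol at B3LYP-D3(BJ)/def2-SVP, 24.2 kcal/mol at B3LYP-D3(BJ)/6-31G(d), 28.7 kcal/mol at M06-2X/def2-TZVP, 25.3 kcal/mol at PBE0-D3(BJ)/def2-TZVP and 28.6 kcal/mol at ωB97M-V/def2-TZVP. The blind forecast of 24.0 kcal/mol for the barrier in free energy (low modes after Grimme, 1 M) above the separated molecules at ωB97M-V/def2-TZVP//B3LYP-D3(BJ)/def2-SVP in the gas phase was 4.6 kcal/mol too low.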